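`Cl[C:4](=[CH2:5])[CH:3]=[O:7].CCO[CH:6]=[CH2:9]>>CCO[C@H:6]1[CH2:5][C:4](Cl)=[CH:3][O:7][CH2:9]1`

`F[C:4](=[CH2:5])[CH:3]=[O:7].CCO[CH:6]=[CH2:9]>>CCO[C@@H:6]1[CH2:5][C:4](F)=[CH:3][O:7][CH2:9]1`

Each of the two reactions drawn here, read from left to right, is a hetero-Diels-Alder reaction of a heterodiene with an alkene.

A single atom separates the two drawings: the chloro member carries chlorine on C4 of the carbonyl partner, and the fluoro member carries fluorine at that position. Everything else is common to both reactions. The heterodiene in each is an unsaturated aldehyde whose four-atom chain runs C5, C4, C3, O7, with double bonds C5-C4 and C3-O7. The alkene partner, identical in the two members, is ethyl vinyl ether: C6 bears the ethoxy group and C9 is its methylene end, joined to C6 by a double bond. Two bonds form, C5-C6 and O7-C9, and no bond is drawn as breaking. C5-C4, C3-O7 and C6-C9 each drop to a single bond, and C4-C3 rises to a double bond. The halogen stands outside the two new bonds: C4 is an inner atom of the heterodiene, directly bonded to C5, which receives a new bond. Each product is a six-membered dihydropyran ring closed through O7, C3, C4, C5, C6 and C9, with the halogen on the ring double bond at C4 and the ethoxy group on C6.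

Electronic energy and the gas phase hold for every barrier here; each structure is the one optimised at B3LYP-D3(BJ)/def2-SVP, whatever the level of its energy; either member's barrier starts from the separated molecules; no lower barrier is named where the two lie within 1.0 kcal/mol. Each member's transition state is the exo one; the endo paths are not compared here. The chloro member's barrier stands at 32.8 kcal/mol and the fluoro member's at 34.7 kcal/mol at B3LYP/def2-SVP; the gap is 1.9 kcal/mol, and the lower barrier is the chloro member's. At B3LYP-D3(BJ)/def2-SVP the calculation gives 24.8 kcal/mol for the chloro member and 26.8 kcal/mol for the fluoro member; the gap is 2.0 kcal/mol, and the lower barrier is the chloro member's. With the change of level the chloro member's barrier moves by -8.0 kcal/mol and the fluoro member's by -7.9 kcal/mol; with its sign, as the fluoro member's barrier less the chloro member's, the gap reads +1.9 kcal/mol and then +2.0 kcal/mol: a move of 0.1 kcal/mol. Taking the counted pairs of the class together, 110 pairs of 138 reactions, the same change of level moves a barrier by 7.3 kcal/mol in the median and a pair's gap by 0.3 kcal/mol, sizes without sign; eight of ten gaps move by 0.6 kcal/mol or less; 71 of the pairs have a gap that is called at B3LYP/def2-SVP: at B3LYP-D3(BJ)/def2-SVP the order is kept in 64 of these, turned round in none and too close to call in 7; this pair is one of those counted. When a further pair of the class is taken up, what the gap is at B3LYP/def2-SVP serves as the estimate at B3LYP-D3(BJ)/def2-SVP, and 0.6 kcal/mol is what eight of ten keep within; a single barrier is another matter: its median move, 7.3 kcal/mol, is at least twice the gap's, 0.3 kcal/mol; these numbers leave aside how near either level comes to the truth. The gap of this pair moves by 0.1 kcal/mol, which lies within the 0.6 kcal/mol of eight in ten; the order of the two holds, with the chloro member the lower at B3LYP/def2-SVP as at B3LYP-D3(BJ)/def2-SVP.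

How often such an estimate holds was counted on some computed cases of the class; for further cases it may hold less often.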